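`C[Si](C)(C)O/[CH:9]=[CH:3]/[O:4][CH2:6]/[CH:1]=[CH:2]\C`

A trimethylsilyloxy group sits on C9, and C9 is double-bonded to C3. C3 is joined to the oxygen O4, and O4 is joined to the methylene carbon C6. C6 is bonded to C1, and C1 is double-bonded to C2, which bears a methyl group.

Drawn in full with its labels, the step is `C[Si](C)(C)O/[CH:9]=[CH:3]/[O:4][CH2:6]/[CH:1]=[CH:2]\C>>C[Si](C)(C)O[C@H:9]([C@@H:2](C)[CH:1]=[CH2:6])[CH:3]=[O:4]`.

The new bond is C9-C2. O4-C6 breaks. C3-O4 rises to a double bond, C6-C1 rises to a double bond, C9-C3 drops to a single bond and C1-C2 drops to a single bond.

The step drawn here, read from left to right, is a Claisen-type [3,3]-sigmatropic rearrangement of an allyl vinyl or allyl aryl ether, sulfide or amine.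

The forecaster reasoned that the silyloxy group on C9 would act as a donor and lower the barrier. It reasoned that the methyl group on C2 would add cost in the boat arrangement.

The forecaster expected O4-C6 to change before C9-C2. It argued that the silyloxy group would push the step toward a bond-breaking-first character.

The forecaster expected a central transition state. It reasoned that the boat would force the ring to tighten before the bonds changed much. The forecaster expected a single stage through one transition state.

From here on, unless the sentence names something else, read every energy as electronic energy at B3LYP-D3(BJ)/def2-SVP in the gas phase and every barrier as measured from the minimum at the reactant end of the path. The path computed for this step runs through the boat saddle point, though the chair is lower in energy. Throughout, the bond orders are of Wiberg's kind, in the IAO basis.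

The pair to watch is C9-C2 and O4-C6. 1% of the way along the stretch of the path in which the bonds change, the electronic energy at B3LYP-D3(BJ)/def2-SVP in the gas phase lies 12.3 kcal/mol above the minimum at the reactant end of the path; C9-C2 measures 2.85 Å (bond order 0.01), O4-C6 measures 1.51 Å (0.86).

Where on the path does the transition state lie? The transition state lies at 39% of the stretch of the path in which the bonds change. The blind forecast that the transition state would be central holds: judged by how far the bond changes have come at the transition state, 44% on average (under 40% early, over 60% late), the transition state is central; the per cent of the stretch says where it lies on the way, which is another measure.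

How high is the barrier? The calculation gives a 33.8 kcal/mol barrier at ωB97M-V/def2-TZVP//B3LYP-D3(BJ)/def2-SVP in the gas phase, in electronic energy, above the minimum at the reactant end of the path. Beside it stands a 26.1 kcal/mol barrier at B3LYP-D3(BJ)/def2-SVP in the gas phase, in electronic energy, above the minimum at the reactant end of the path. The blind forecast of 31.0 kcal/mol for the barrier in electronic energy above the minimum at the reactant end of the path at B3LYP-D3(BJ)/def2-SVP in the gas phase proved 4.9 kcal/mol too high.

Do C9-C2 and O4-C6 change together or one after the other? The blind forecast that O4-C6 would change before C9-C2 along the path holds: along the path O4-C6 changes before C9-C2. O4-C6 reaches half of its change at 29% of the stretch of the path in which the bonds change, and C9-C2 reaches half of its change at 63% of that stretch. At the transition state, O4-C6 is further along than C9-C2.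

Does the path run in one stage or in several? The blind forecast that the path would run in one stage holds: the path has a single stage.

Once more the eye goes to C9-C2 and O4-C6. 76% of the way along the stretch of the path in which the bonds change, the electronic energy at B3LYP-D3(BJ)/def2-SVP in the gas phase lies 15.5 kcal/mol above the minimum at the reactant end of the path; C9-C2 measures 2.07 Å (bond order 0.63), O4-C6 measures 2.46 Å (0.05).

At 76% of that stretch the path is not yet at its end: the energy there lies 33.3 kcal/mol above the minimum at the product end of the path. The step as a whole comes with a -17.8 kcal/mol reaction energy at B3LYP-D3(BJ)/def2-SVP in the gas phase, in electronic energy, between the minima at the two ends of the path.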